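How does `COc1ccco1` add to `CN=O`, and which way round can the two molecules join?

Let us begin with the bonds, reading them off the labelled partners `CO[c:7]1o[cH:9][cH:1][cH:5]1` and `C[N:8]=[O:2]`. C7 bears the methoxy group and is bonded to the ring oxygen and to C5. C9 is bonded to the ring oxygen and to C1. N8 and O2 are the two ends of a double bond. Two new bonds have to form, one at C7 and one at C9, and nothing as drawn breaks outright. N8-O2 drops to a single bond. C9-C1 and C5-C7 each drop to a single bond, and C1-C5 rises to a double bond. N8 and O2 then bridge C7 and C9 across the five-membered ring.

The fork lies in which end goes where. On the meta paths, C9-N8 and C7-O2 form, and on the ortho paths, C7-N8 and C9-O2 form. Each orientation goes by two names, endo and exo, and the products are drawn as `CO[C@@]12C=C[C@@H](O1)N(C)O2` for endo meta, `CO[C@]12C=C[C@H](O1)N(C)O2` for exo meta, `CO[C@@]12C=C[C@@H](ON1C)O2` for endo ortho and `CO[C@]12C=C[C@H](ON1C)O2` for exo ortho. Within each orientation these drawings are mirror images, and both enantiomers form on each of the four paths. In every one of them the reacting atoms form a ring of six atoms at the transition state.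

That leaves three questions for us. How far have the new bonds come on each path? How high is each barrier? Which of the two new bonds has moved further along?

To follow the bonds we need one convention: bond orders are Wiberg bond orders in the IAO basis, at B3LYP-D3(BJ)/def2-SVP. Take the endo meta path, whose saddle point shows 1.74 Å for C9-N8 and 2.21 Å for C7-O2 at the transition state of the endo meta path, and the two forming bonds have made 45% of their change in bond order on average. The optimised exo meta structure has 1.83 Å for C9-N8 and 2.17 Å for C7-O2 at the transition state of the exo meta path, and the two forming bonds have made 45% of their change in bond order on average. Over on the ortho side, the endo path comes with 1.67 Å for C7-N8 and 2.08 Å for C9-O2 at the transition state of the endo ortho path, and the two forming bonds have made 56% of their change in bond order on average. Its exo partner shows 1.74 Å for C7-N8 and 2.10 Å for C9-O2 at the transition state of the exo ortho path, and the two forming bonds have made 55% of their change in bond order on average.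

Now for the energies, where the level is ωB97M-V/def2-TZVP//B3LYP-D3(BJ)/def2-SVP in the gas phase and the energies are given in electronic energy, unless something else is named; a barrier is counted from the separated molecules. The calculation places all four paths: in rising order of the barrier in electronic energy above the separated molecules at ωB97M-V/def2-TZVP//B3LYP-D3(BJ)/def2-SVP in the gas phase: the endo meta path, 11.4 kcal/mol; the endo ortho path, 13.0 kcal/mol; the exo meta path, 15.3 kcal/mol; the exo ortho path, 20.2 kcal/mol. Setting the two endo paths side by side, the endo meta path is favoured over the endo ortho path, of the paths computed. The gap between them is plain: the barrier in electronic energy above the separated molecules at ωB97M-V/def2-TZVP//B3LYP-D3(BJ)/def2-SVP in the gas phase of the endo ortho path lies 1.6 kcal/mol above that of the endo meta path. Within the meta pair, the barrier in electronic energy above the separated molecules at ωB97M-V/def2-TZVP//B3LYP-D3(BJ)/def2-SVP in the gas phase of the endo meta path lies 3.9 kcal/mol below that of the exo meta path.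

What sets the four transition states apart? Their place on the path comes first: the transition state is central in all four paths. As for how evenly the two new bonds form, in rising order of the synchronicity at the transition state: the endo meta path, 0.51; the endo ortho path, 0.66, and the exo meta path, 0.68, about the same; the exo ortho path, 0.76. Now look at the two bonds on each meta path: at the transition state of the endo meta path, C7-O2 is less advanced than C9-N8, and at the transition state of the exo meta path, C9-N8 is further along than C7-O2. For the ortho pair, at the transition state of the endo ortho path, C7-N8 is further along than C9-O2, and at the transition state of the exo ortho path, C7-N8 is further along than C9-O2.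

There remain the products of the four paths, and for these, in rising order of the reaction energy in electronic energy between the separate, relaxed molecules of the two sides at ωB97M-V/def2-TZVP//B3LYP-D3(BJ)/def2-SVP in the gas phase: the endo meta path, -13.9 kcal/mol, and the exo meta path, -13.8 kcal/mol, about the same; the endo ortho path, -11.2 kcal/mol; the exo ortho path, -10.1 kcal/mol. Within each orientation, the gap between the endo and exo reaction energies can only come from the conformers computed. Does the reaction energy go along with the barrier here?

Among the four paths, in four of the five pairs that differ in both, the lower barrier in electronic energy above the separated molecules at ωB97M-V/def2-TZVP//B3LYP-D3(BJ)/def2-SVP in the gas phase goes with the lower reaction energy between the separate, relaxed molecules of the two sides, in the other one with the higher; in one further pair the barrier differs though the reaction energy does not.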